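We begin at the reactant end of the path, with every bond as the drawing has it, and we write the whole step on the board: `C[Se@@:3](=[O:6])[C@H:2]1CC[CH2:8]1>>C[Se:3][OH:6].C1C[CH:8]=[CH:2]1`. The step drawn here, read from left to right, is a selenoxide syn elimination.

Let us read the left side slowly. The reactant is `C[Se@@:3](=[O:6])[C@H:2]1CC[CH2:8]1`. Se3 carries three things: a methyl group, the oxygen O6 and the ring carbon C2. That ring has four carbon atoms. C2 is bonded in the ring to C8, and H8 is one of the two hydrogens on C8. The other two ring carbons carry no label, and none of their bonds stands among those that change.

Now the right side. There are two molecules. In `C[Se:3][OH:6]` Se3 still has its methyl group and O6, and the former H8 now sits on O6. In `[CH:8]1=[CH:2]CC1` the ring of four carbons is still closed, and Se3 is gone from it. Reading across the arrow, H8-O6 forms, H8-C8 breaks, C2-Se3 breaks, Se3-O6 drops to a single bond, and C8-C2 rises to a double bond. That makes one new bond, two lost ones and one ring bond that gains double-bond character while Se3-O6 loses it, all in the same step.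

We want to walk this path with the calculation, and we need its terms on the board. Barriers are counted from the minimum at the reactant end of the path; unless something else is named they are given in electronic energy, in the gas phase, at B3LYP-D3(BJ)/def2-SVP. For the bonds, bond orders are Wiberg bond orders in the IAO basis.

Take H8 with its two partners, O6 and C8, and then C2 with Se3. 5% into the stretch of the path in which the bonds change, the electronic energy at B3LYP-D3(BJ)/def2-SVP in the gas phase stands at 5.1 kcal/mol above the minimum at the reactant end of the path; H8-O6 is 1.97 Å long (bond order 0.05), H8-C8 is 1.11 Å long (0.89), C2-Se3 is 2.17 Å long (0.77).

Where does the transition state lie on the way of H8 from C8 to O6? The transition state comes at 50% of the stretch of the path in which the bonds change, and judged by how far the bond changes have come, the transition state is central.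

How high is the saddle point for this passage of H8 from C8 to O6? The calculation gives a barrier of 21.4 kcal/mol in electronic energy above the minimum at the reactant end of the path at B3LYP-D3(BJ)/def2-SVP in the gas phase. Beside it stands a barrier of 29.0 kcal/mol in electronic energy above the minimum at the reactant end of the path at ωB97M-V/def2-TZVP//B3LYP-D3(BJ)/def2-SVP in the gas phase.

Do H8-C8 and H8-O6 change together, or one after the other? Along the path H8-C8 and H8-O6 change together.

And how do H8-C8 and H8-O6 compare at the transition state itself? At the transition state, H8-C8 and H8-O6 are about equally far along.

And C2-Se3: where on the stretch does it reach the midpoint of its change? C2-Se3 reaches half of its change at 50% of the stretch of the path in which the bonds change.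

We look once more at H8, O6, C8 and Se3, now on the product side of the transition state. 98% into the stretch of the path in which the bonds change, the electronic energy at B3LYP-D3(BJ)/def2-SVP in the gas phase stands at 5.7 kcal/mol above the minimum at the reactant end of the path; H8-O6 is 0.98 Å long (bond order 0.80), H8-C8 is 1.93 Å long (0.06), C2-Se3 is 2.84 Å long (0.09). At 98% of that stretch the path is not yet at its end: the energy there lies 5.5 kcal/mol above the minimum at the product end of the path. In the calculation the step has a 0.2 kcal/mol reaction energy in electronic energy between the minima at the two ends of the path at B3LYP-D3(BJ)/def2-SVP in the gas phase.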